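The bonds to be made and broken stand in `c1ccc(O[C:7]([CH2:4][CH2:5][CH:2]=[CH2:6])=[CH2:1])cc1>>c1ccc(O[C:7](=[CH2:4])[CH2:1][CH2:6][CH:2]=[CH2:5])cc1`: C6-C1 forms and C5-C4 breaks. One bond forms, one bond breaks, and both join carbon to carbon.

How do these two bonds lie in the reactant? Walk along the drawn chain from C1: C1, C7, C4, C5, C2, C6. That is six carbons in a row, with a double bond at each end of the row and the single bond C5-C4 in its middle. C1 and C6 are the two methylene ends, so the new bond joins the tips of the row.

What becomes of the two double bonds? C7-C1 drops to a single bond, and C6-C2 drops to a single bond. C4-C7 rises to a double bond, and C2-C5 rises to a double bond.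

Where does the phenoxy group stand? The oxygen is on C7 on both sides of the arrow, and the carbon-oxygen bond at C7 stays as drawn. C7 has its double bond to C1 on the left and to C4 on the right.

What comes out? The product `c1ccc(O[C:7](=[CH2:4])[CH2:1][CH2:6][CH:2]=[CH2:5])cc1` has the row C4, C7, C1, C6, C2, C5. Written without labels it is `C=CCCC(=C)Oc1ccccc1`, the same constitution as the reactant `C=CCCC(=C)Oc1ccccc1`: a carbon with the phenoxy group and a methylene end, then two methylene carbons, then a terminal double bond. C1 and C6 are now those two methylene carbons, and C4 and C5 are the new ends.

What shape does the saddle point take? There the six reacting atoms form a ring, and the calculation has it as a chair.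

Each number in a solvent rests on single points at the gas-phase geometries, in electronic energy at B3LYP-D3(BJ)/def2-SVP, and is set against the gas phase; the barrier is counted from the minimum at the reactant end of the path; up to 0.5 kcal/mol counts as about the same. In the calculation the step has a barrier of 32.4 kcal/mol in the gas phase.

With the conductor-like model, acetonitrile raises the barrier by 0.7 kcal/mol; toluene raises it by 0.4 kcal/mol: the second counts as about the same as in the gas phase. With SMD, acetonitrile raises the barrier by 0.2 kcal/mol; toluene lowers it by 0.2 kcal/mol: both count as about the same as in the gas phase. The two continuum models part most for toluene: SMD gives a barrier 0.6 kcal/mol lower than the conductor-like model.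

By charge is meant the IAO charge. The labelled atoms are the six carbons of the row as drawn, C1, C2, C4, C5, C6 and C7: C6-C1 forms, C5-C4 breaks, C7-C1 drops to a single bond, C6-C2 drops to a single bond, C4-C7 rises to a double bond, and C2-C5 rises to a double bond. The labelled atoms bear about as much charge, whatever its sign, at the transition state as at the reactant end of the path. In every 100 steps computed alike whose labelled atoms bear about as much charge, signs aside, at the transition state, acetonitrile in the conductor-like model lowers the barrier in 51, raises it in 16 and leaves it about the same in 33: this step belongs to the 16 with the higher barrier; in SMD acetonitrile leaves this step's barrier about the same.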